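What could a forecaster know here before any calculation? It saw the structures, the bonds that change, the level and the medium, and it saw no number of the calculation. The reaction as drawn is `Br[c:2]1o[cH:3][cH:5][cH:8]1.FC(F)[CH:1]=[O:9]>>FC(F)[C@@H:1]1[C@@H:3]2O[C@@:2](Br)([CH:8]=[CH:5]2)[O:9]1`.

The step drawn here, read from left to right, is a hetero-Diels-Alder reaction of a diene with a heterodienophile.

Partner A is `Br[c:2]1[cH:8][cH:5][cH:3]o1`, which bears C2, C3, C5 and C8, and partner B is `[O:9]=[CH:1]C(F)F`, which bears C1 and O9. Partner A is a ring closed by one oxygen, and C2 and C3 are both joined to that oxygen, with bromine on C2. In partner B, C1 carries the difluoromethyl group and a double bond to O9. Two bonds must form: C3-C1 and C2-O9. In the drawn product the ring oxygen bridges C2 and C3. C1-O9 drops to a single bond, C3-C5 and C8-C2 drop to single bonds, and C5-C8 rises to a double bond. At the transition state the reacting atoms form a ring of six atoms, on an exo path.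

Three things have to be known: how high the barrier is, how long the two new bonds are at the top, and where on the path the top lies.

The forecaster reasoned that the difluoromethyl group would pull density from the carbonyl carbon. It expected C1 to be the electrophilic end, with C3 attacking it. The forecaster expected positive character to build at C2, and it expected bromine and the ring oxygen to stabilise that character. The forecaster concluded that C2-O9 should lag behind C3-C1 at the transition state. The forecaster thought that partner A would have to give up the stabilisation of its ring and that the strong carbonyl double bond would add to the cost. It reasoned that the difluoromethyl group should lower the barrier, and it reasoned that those costs would still weigh heavily. The forecaster argued that the same costs should push the transition state toward the middle of the path.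

Before any number can mean something, its terms must be fixed: the level is ωB97X-D/def2-TZVP//B3LYP-D3(BJ)/def2-SVP in the gas phase, the energies are given in electronic energy and a barrier is counted from the separated molecules, unless something else is named. Which pairing of frontier orbitals has the narrower gap? The gap from the HOMO of partner B to the LUMO of partner A at B3LYP-D3(BJ)/def2-SVP, 7.8 eV, is larger than the gap from the HOMO of partner A to the LUMO of partner B at B3LYP-D3(BJ)/def2-SVP, 4.4 eV.

What separates the two sides of the reaction? The calculation finds a reaction energy that comes to -1.8 kcal/mol in electronic energy between the separate, relaxed molecules of the two sides at ωB97X-D/def2-TZVP//B3LYP-D3(BJ)/def2-SVP in the gas phase. And how high is the pass between them? The climb comes out as a 20.9 kcal/mol barrier in electronic energy above the separated molecules at ωB97X-D/def2-TZVP//B3LYP-D3(BJ)/def2-SVP in the gas phase. The blind forecast of 27.0 kcal/mol for the barrier in electronic energy above the separated molecules at ωB97X-D/def2-TZVP//B3LYP-D3(BJ)/def2-SVP in the gas phase came out 6.1 kcal/mol too high.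

Is the top a genuine saddle point? The optimised structure has a single imaginary frequency of 444i cm-1, and the path has a single stage. How is that motion divided between the forming bonds? C3-C1 makes up 59% of the stretching of the two forming bonds in the imaginary mode, and C2-O9 makes up 41% of the stretching of the two forming bonds in the imaginary mode.

Now the geometry at the top. For the carbon-carbon bond the saddle point shows C3-C1 measuring 1.84 Å at the transition state. The forecast of 2.08 Å for C3-C1 came out 0.24 Å too long. For scale, the product holds C3-C1 measuring 1.57 Å at the product end of the path. Turning to the carbon-oxygen bond, the saddle point has C2-O9 measuring 2.08 Å at the transition state. The forecast of 2.40 Å for C2-O9 came out 0.32 Å too long. The product holds C2-O9 measuring 1.44 Å at the product end of the path.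

The next thing to know is how much bonding exists at that point. The bond orders are of Wiberg's kind, in the IAO basis and the charges are IAO charges, at B3LYP-D3(BJ)/def2-SVP. The two new links appear as C3-C1 with a bond order of 0.60 at the transition state and C2-O9 with a bond order of 0.32. The old carbonyl link stands as C1-O9 with a bond order of 1.35. Within the ring of partner A the calculation has C5-C8 with a bond order of 1.62, C3-C5 with a bond order of 1.19 and C8-C2 with a bond order of 1.23.

How far has each new bond come, as a share of its whole change? C3-C1 has made 63% of its change in bond order, and C2-O9 has made 34% of its change in bond order. On average the two forming bonds stand at 49% of their change in bond order. On the position of the top along the path, the blind forecast that the transition state would be central holds: the transition state is central.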